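`CC[C:7](C)=[N+:2]=[N-:3].FC(F)(F)[C:6]#[CH:5]`

As drawn, the diazo carbon C7 of `CCC(C)=[N+]=[N-]` bears a methyl group and an ethyl group. In the alkyne `[CH:5]#[C:6]C(F)(F)F`, C6 bears the trifluoromethyl group and C5 bears hydrogen. The reaction as drawn is `CC[C:7](C)=[N+:2]=[N-:3].FC(F)(F)[C:6]#[CH:5]>>CC[C@:7]1(C)[N:2]=[N:3][C:6](C(F)(F)F)=[CH:5]1`. Two bonds form, C7-C5 and N3-C6. In the drawing, C7-N2 drops to a single bond and the triple bond C5-C6 becomes a double bond. The product is a five-membered ring containing C7, N2, N3, C6 and C5.

The second member, `C[C:7](=[N+:2]=[N-:3])c1ccccc1`, carries a phenyl group in place of the ethyl group and meets the same alkyne. The change therefore sits directly on C7, an atom that gains a bond in the step.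

The forecaster reasoned that an ethyl group would raise the filled frontier orbital on C7 and make the dipole more nucleophilic. It thought that C7 would change from planar to tetrahedral with no conjugative penalty. The forecaster argued that a phenyl group would stabilise the reactant by conjugation with the diazo carbon. It reasoned that C7 would give up part of this stabilisation as it pyramidalised, and that this loss would add to the barrier. It thought that the incoming alkyne would also pass near the ring at an added cost. The forecaster expected the ethyl member to have the lower barrier, and it guessed a gap clearly beyond what it would call the same.

The setting, unless another is named: electronic energy, ωB97M-V/def2-TZVP//B3LYP-D3(BJ)/def2-SVP, the gas phase, with a barrier measured from the separated molecules. The blind forecast that the ethyl member would have the lower barrier holds: the barrier in electronic energy above the separated molecules at ωB97M-V/def2-TZVP//B3LYP-D3(BJ)/def2-SVP in the gas phase for the phenyl member, 9.5 kcal/mol, is higher than that for the ethyl member, 5.8 kcal/mol. As for the size of the effect, the blind forecast of 2.5 kcal/mol for the gap by which the ethyl member would lie below the other, both barriers taken in electronic energy above the separated molecules at ωB97M-V/def2-TZVP//B3LYP-D3(BJ)/def2-SVP in the gas phase, came out 1.2 kcal/mol too small, which counts as a hit. In the calculation, the barrier in electronic energy above the separated molecules at ωB97M-V/def2-TZVP//B3LYP-D3(BJ)/def2-SVP in the gas phase of the ethyl member lies 3.7 kcal/mol below that of the phenyl member.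

Attention now turns to the transition state of each member. The bond orders are of Wiberg's kind, in the IAO basis, at B3LYP-D3(BJ)/def2-SVP. The two bonds to examine are C7-C5, which forms at the carbon that carries the change, and N3-C6, which forms at the other end of the diazo unit. The transition state is early in both members. For these two bonds, the two members are about the same in the mean share of their change in bond order that the two forming bonds have made, the share of its change in bond order that C7-C5 has made and the share of its change in bond order that N3-C6 has made, all at the transition state.

How evenly do the two forming bonds change in each member? The synchronicity at the transition state of the phenyl member, 0.85, is larger than that at the transition state of the ethyl member, 0.79.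

The step ends at the ring of `CC[C@@]1(C)C=C(C(F)(F)F)N=N1` for the ethyl member and of `C[C@@]1(c2ccccc2)C=C(C(F)(F)F)N=N1` for the phenyl member. The reaction energy in electronic energy between the separate, relaxed molecules of the two sides at ωB97M-V/def2-TZVP//B3LYP-D3(BJ)/def2-SVP in the gas phase for the ethyl member, -65.2 kcal/mol, is lower than that for the phenyl member, -57.8 kcal/mol.

A final comparison concerns the geometry's own level: the barrier in electronic energy above the separated molecules at B3LYP-D3(BJ)/def2-SVP in the gas phase for the ethyl member, 3.2 kcal/mol, is lower than that for the phenyl member, 7.0 kcal/mol.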